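`CC(C)[C:7]1=[CH:2][CH2:4][C:1]1=O`

An isopropyl group sits on C7, which stands between the carbonyl carbon C1 and the alkene carbon C2, while the methylene carbon C4 links C2 back to C1. These four carbons make up the ring of the reactant, and the carbonyl oxygen stands outside it. The reaction as drawn is `CC(C)[C:7]1=[CH:2][CH2:4][C:1]1=O>>CC(C)[C:7]([CH:2]=[CH2:4])=[C:1]=O`. The step drawn here, read from left to right, is an electrocyclic ring opening of a cyclobutenone to a vinylketene. C1-C4 breaks, C2-C4 rises to a double bond, C7-C2 drops to a single bond and C1-C7 rises to a double bond. C1 ends as the central carbon of the ketene, and C7 keeps the isopropyl group and joins the vinyl and ketene halves.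

The forecaster reasoned that opening the small ring should favor the product. It thought that a ketene would be a less stable carbonyl arrangement than a ring ketone conjugated with an alkene. The forecaster argued that the step would trade a carbon-carbon sigma bond for a cumulated pi bond. The forecaster judged the isopropyl group to be a mild stabilizer of the substituted ketene carbon. From these opposing pulls an uphill reaction would be expected. The forecaster pictured the C4 methylene twisting while C1-C4 stretched. It expected the remote isopropyl group to ease the climb only slightly through weak stabilization of the developing ketene.

How high is the climb? As a convention, unless something else is named, an energy here is an electronic energy at ωB97M-V/def2-TZVP on geometries from B3LYP-D3(BJ)/def2-SVP in the gas phase, and a barrier is counted from the reactant at its lowest located minimum. The calculation finds a barrier in electronic energy above the reactant at its lowest located minimum at ωB97M-V/def2-TZVP//B3LYP-D3(BJ)/def2-SVP in the gas phase that comes to 30.2 kcal/mol. On the height of the saddle point, the blind forecast of 29.0 kcal/mol for the barrier in electronic energy above the reactant at its lowest located minimum at ωB97M-V/def2-TZVP//B3LYP-D3(BJ)/def2-SVP in the gas phase came out 1.2 kcal/mol too low, which counts as a hit. Zero-point energy enters next, with a barrier in electronic energy with zero-point energy above the reactant at its lowest located minimum at ωB97M-V/def2-TZVP//B3LYP-D3(BJ)/def2-SVP in the gas phase that comes to 28.5 kcal/mol. Enthalpy brings a barrier in enthalpy above the reactant at its lowest located minimum at ωB97M-V/def2-TZVP//B3LYP-D3(BJ)/def2-SVP in the gas phase that comes to 28.6 kcal/mol. The free energy of activation is the free-energy difference between the transition state and the reactant minimum in a stated standard state, the quantity that enters a rate expression. The harmonic treatment gives a barrier in free energy (harmonic, 1 atm) above the reactant at its lowest located minimum at ωB97M-V/def2-TZVP//B3LYP-D3(BJ)/def2-SVP in the gas phase that comes to 28.2 kcal/mol. The low modes after Grimme give a barrier in free energy (low modes after Grimme, 1 atm) above the reactant at its lowest located minimum at ωB97M-V/def2-TZVP//B3LYP-D3(BJ)/def2-SVP in the gas phase that comes to 28.3 kcal/mol. The other standard state has a barrier in free energy (harmonic, 1 M) above the reactant at its lowest located minimum at ωB97M-V/def2-TZVP//B3LYP-D3(BJ)/def2-SVP in the gas phase that comes to 28.2 kcal/mol for the harmonic case and a barrier in free energy (low modes after Grimme, 1 M) above the reactant at its lowest located minimum at ωB97M-V/def2-TZVP//B3LYP-D3(BJ)/def2-SVP in the gas phase that comes to 28.3 kcal/mol for the low-mode case.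

The step ends at the vinylketene. It carries a reaction energy of 3.3 kcal/mol in electronic energy between the minima at the two ends of the path at ωB97M-V/def2-TZVP//B3LYP-D3(BJ)/def2-SVP in the gas phase. A second figure is a reaction energy of 0.9 kcal/mol in electronic energy between the minima at the two ends of the path at B3LYP-D3(BJ)/def2-SVP in the gas phase. Last comes a reaction energy of 1.0 kcal/mol in electronic energy between the separate, relaxed molecules of the two sides at ωB97M-V/def2-TZVP//B3LYP-D3(BJ)/def2-SVP in the gas phase. The blind forecast of 5.0 kcal/mol for the reaction energy in electronic energy between the separate, relaxed molecules of the two sides at ωB97M-V/def2-TZVP//B3LYP-D3(BJ)/def2-SVP in the gas phase came out 4.0 kcal/mol too high.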